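`C/[C:4](=[N:1]\c1ccoc1)[O:6][c:2]1ccccc1`

I start with what is drawn around the reacting atoms. C4 carries a methyl group, a double bond to N1 and a single bond to O6. N1 bears a furan ring through one of its ring carbons. O6 bears a phenyl ring, and C2 is the phenyl carbon joined to it. Now the whole step as drawn: `C/[C:4](=[N:1]\c1ccoc1)[O:6][c:2]1ccccc1>>C[C:4]([N:1](c1ccoc1)[c:2]1ccccc1)=[O:6]`.

I read the product side next. C2 is bonded to N1 there, and O6 is no longer bonded to it. So the C2-N1 bond forms and the C2-O6 bond breaks. The phenyl ring passes from O6 to N1. The O6-C4 bond rises to a double bond. The C4-N1 bond drops to a single bond. C4 keeps its methyl group. N1 keeps the furan ring. I commit to that bond count and leave the drawing.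

As drawn, from left to right, this step is a Chapman rearrangement.

Now for the energies. The saddle point and the minima on both sides were optimised at B3LYP-D3(BJ)/def2-SVP in the gas phase. The other two levels, PBE0-D3(BJ)/def2-SVP and ωB97M-V/def2-TZVP, are single points on those geometries. The level is B3LYP-D3(BJ)/def2-SVP in the gas phase and the energies are given in electronic energy, unless something else is named; a barrier is counted from the reactant at its lowest located minimum.

Two questions are open. How high is this saddle point above the reactant? How far does that number differ from level to level? I take the second question ahead of the first.

I start with PBE0-D3(BJ)/def2-SVP, which shares its basis set with the level of the geometries. In electronic energy in the gas phase, the change from B3LYP-D3(BJ)/def2-SVP to PBE0-D3(BJ)/def2-SVP//B3LYP-D3(BJ)/def2-SVP moves the barrier, counted from the reactant at its lowest located minimum, by 0.7 kcal/mol, which counts as about the same.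

Then I turn to ωB97M-V/def2-TZVP, where functional and basis set both differ from that level. In electronic energy in the gas phase, the change from B3LYP-D3(BJ)/def2-SVP to ωB97M-V/def2-TZVP//B3LYP-D3(BJ)/def2-SVP moves the barrier, counted from the reactant at its lowest located minimum, by 1.0 kcal/mol, which counts as about the same.

Now I write down the barriers themselves, in the same order of levels. With the saddle point and the minima on both sides kept as optimised at B3LYP-D3(BJ)/def2-SVP, the barrier in electronic energy above the reactant at its lowest located minimum in the gas phase comes to 41.9 kcal/mol at B3LYP-D3(BJ)/def2-SVP, 41.3 kcal/mol at PBE0-D3(BJ)/def2-SVP and 42.9 kcal/mol at ωB97M-V/def2-TZVP.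

One question remains: where does the product end up against the reactant? I go through the levels once more, in that order. The calculation gives a -19.3 kcal/mol reaction energy in electronic energy between the separate, relaxed molecules of the two sides at B3LYP-D3(BJ)/def2-SVP in the gas phase. The step then carries a -20.2 kcal/mol reaction energy in electronic energy between the separate, relaxed molecules of the two sides at PBE0-D3(BJ)/def2-SVP//B3LYP-D3(BJ)/def2-SVP in the gas phase. And I finish with a -18.4 kcal/mol reaction energy in electronic energy between the separate, relaxed molecules of the two sides at ωB97M-V/def2-TZVP//B3LYP-D3(BJ)/def2-SVP in the gas phase.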